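The reactant is an allyl ether of a benzene ring that carries a difluoromethyl group next to the ether carbon; the ring position on the other side of the ether carbon holds only a hydrogen.

`FC(F)[c:2]1c[cH:1][cH:7][cH:11][c:10]1[O:9][CH2:3][CH:5]=[CH2:4]>>FC(F)[C:2]1=C[CH:1]=[CH:7][C@@H:11]([CH2:4][CH:5]=[CH2:3])[C:10]1=[O:9]`

In the product the allyl chain sits on that ring carbon through its former terminal carbon, and the oxygen is a ketone oxygen in a ring drawn with two double bonds. C11-C4 forms and O9-C3 breaks. The transition state is a six-membered chair.

In the order reactant end of the path, transition state, product end, the bonds that change have these Wiberg orders (IAO basis, at B3LYP-D3(BJ)/def2-SVP): C11-C4 0.00, 0.36, 0.92; O9-C3 0.91, 0.27, 0.00; C10-O9 1.02, 1.46, 1.80; C3-C5 1.02, 1.52, 1.96; C11-C10 1.39, 1.18, 0.97; C5-C4 1.97, 1.42, 1.04; C11-C7 1.44, 1.27, 1.03; C10-C2 1.35, 1.16, 1.04; C7-C1 1.43, 1.57, 1.80.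

O9-C3 is the link between the ether oxygen and the allyl methylene group, and C11-C4 joins the free ring carbon to the alkene end of the allyl chain. In the calculation, of the bonds that form or break, O9-C3, which breaks, has come furthest at the transition state, 71% of its change in bond order, and C11-C4, which forms, least, 39%. Over the bonds that form or break (C11-C4 and O9-C3), and not over those that only change their order, the synchronicity at the transition state comes to 0.70; at 1 all of them would have gone through the same share of their change in bond order.

The IAO charges on the labelled atoms, at B3LYP-D3(BJ)/def2-SVP, in e, again at the reactant end of the path, the transition state and the product end: C11 -0.16, -0.16, -0.15; C10 0.20, 0.27, 0.36; O9 -0.38, -0.46, -0.41; C3 -0.04, -0.15, -0.27; C5 -0.14, -0.16, -0.12; C4 -0.28, -0.20, -0.22; C7 -0.13, -0.13, -0.10; C1 -0.14, -0.15, -0.16; C2 -0.07, -0.09, -0.09.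

C3 is the methylene carbon that starts on the ether oxygen and ends as the terminal carbon of the new vinyl group, with C5 as its neighbour throughout. The computed charges show that among the labelled atoms C3 has become more negative by 0.11 e on the way to the transition state, more than any other. By the transition state about half of the shift in charge on the labelled atoms has taken place. Reactant end of the path, transition state, product end: in that order, the sum of the Wiberg orders of the changing bonds that end at one atom: C3 (O9-C3 and C3-C5): 1.93, 1.79, 1.96, the transition state's the lowest of the three.

For this move of the allyl group from oxygen to the ring carbon, the calculation gives a barrier of 38.2 kcal/mol in electronic energy above the reactant at its lowest located minimum at ωB97M-V/def2-TZVP//B3LYP-D3(BJ)/def2-SVP in the gas phase.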